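In `COC(=O)C[C:1]#[C:8][CH2:3][O:6][S:7]c1ccccc1>>COC(=O)C[C:1](=[C:8]=[CH2:3])[S@:7](c1ccccc1)=[O:6]`, C1-S7 forms. C3-O6 breaks. As drawn, from left to right, this step is a [2,3]-sigmatropic rearrangement of a propargylic sulfenate to an allenyl sulfoxide. On the left stands an open-chain molecule with a methyl ester at one end and a phenyl ring at the other. The carbonyl carbon of the ester is joined to a methylene group, and that methylene is joined to C1. C1 is one end of the carbon-carbon triple bond to C8. C8 carries the methylene carbon C3, C3 carries O6, and O6 is singly bonded to S7, whose only other partner is the phenyl ring. The stretch from C1 through C8, C3 and O6 to S7 counts five atoms, and C1-S7 joins its two ends. On the right stands a sulfoxide that carries an allene. C1-C8, triple on the left, is double on the right, and C8-C3 rises to a double bond. C8 is the central carbon of the allene, bonded to C1 and C3 alone. C3 is the methylene end of the allene, with two hydrogens. C1 has three partners: C8, S7 and the methylene group that leads to the ester. O6-S7 rises to a double bond, and O6 is bonded to S7 alone. S7 has three partners on the right: O6, C1 and the phenyl ring. It is a stereocentre, drawn with one configuration. Reactant and product are neutral isomers. Both levels are run on one set of geometries, from B3LYP-D3(BJ)/def2-SVP; each reaction energy is taken between the reactant and the product, each at its lowest located minimum; electronic energies in the gas phase are used throughout. From B3LYP-D3(BJ)/def2-SVP to ωB97M-V/def2-TZVP this step's reaction energy goes from 4.9 kcal/mol to -3.6 kcal/mol, a shift of -8.5 kcal/mol; the reaction energy's sign turns between the two levels. Over 89 counted steps of this class, the median shift is -7.8 kcal/mol and eight of ten fall between -9.2 kcal/mol and -6.7 kcal/mol; this step, one of those counted, lies inside that span. Given a further step of the class, the class's rule gives its reaction energy at ωB97M-V/def2-TZVP as the one at B3LYP-D3(BJ)/def2-SVP less 7.8 kcal/mol, give or take 1.4 kcal/mol, as far as that span reaches from the median; the margin is on the shift between the two levels alone, not on how accurate either level is. Worked on this step, 4.9 kcal/mol less 7.8 kcal/mol makes -2.9 kcal/mol; the value computed at ωB97M-V/def2-TZVP is -3.6 kcal/mol; the difference, 0.7 kcal/mol, is inside the margin.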